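Take nothing on trust: what is on the page at the reactant end of the path, with no new bond yet drawn, is the pair of structures on the left of this arrow: `COc1ccc([CH:5]=[N+:7]=[N-:4])cc1.c1cc([C:1]#[CH:9])co1>>COc1ccc([C@H:5]2[N:7]=[N:4][CH:9]=[C:1]2c2ccoc2)cc1`.

The step drawn here, read from left to right, is a 1,3-dipolar cycloaddition of a diazo compound to an alkyne.

Check the labels one atom at a time. On the left, C5 carries a hydrogen and the benzene ring with its methoxy group, and it is joined to N7, which is joined to the terminal N4. In the alkyne, C1 carries the furan ring and C9 carries a hydrogen. Two new bonds form, C5-C1 and N4-C9, and each joins one end of the diazo unit to one end of the alkyne. C5-N7 drops to a single bond. C1-C9 is drawn as a triple bond on the left and as a double bond on the right. The product holds a ring of five members.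

The drawing gives two ends and nothing between them. Bond orders are Wiberg bond orders in the IAO basis. Unless something else is named, an energy here is an electronic energy at B3LYP-D3(BJ)/def2-SVP in the gas phase and a barrier is counted from the complex of the two partners.

Start with the atoms of the two new bonds, C5 with C1 and N4 with C9. How far apart do they stand at a point near the start of the stretch in which the bonds change? In the calculation, the point at 24% of the stretch of the path in which the bonds change has an electronic energy at B3LYP-D3(BJ)/def2-SVP in the gas phase of 18.6 kcal/mol above the complex of the two partners, with 2.41 Å for C5-C1 (bond order 0.17), 2.26 Å for N4-C9 (0.22).

Where does the transition state lie on that stretch? The transition state comes at 33% of the stretch of the path in which the bonds change. Is a per cent of the stretch the same thing as how far the bonds have come? Judged by how far the bond changes have come at the transition state, 28% on average (under 40% early, over 60% late), the transition state is early; the per cent of the stretch says where it lies on the way, which is another measure.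

How high does that transition state stand? The calculation gives a barrier of 19.7 kcal/mol above the complex of the two partners, in electronic energy at B3LYP-D3(BJ)/def2-SVP in the gas phase. Beside it stands a barrier of 21.8 kcal/mol above the complex of the two partners, in electronic energy at ωB97M-V/def2-TZVP//B3LYP-D3(BJ)/def2-SVP in the gas phase.

Now the pair of new bonds: do C5-C1 and N4-C9 change one after the other, or as a pair? Along the path N4-C9 and C5-C1 change together. The path has a single stage.

Back to the same two distances: what do C5-C1 and N4-C9 show at a point further along? In the computed path, the point at 50% of the stretch of the path in which the bonds change has an electronic energy at B3LYP-D3(BJ)/def2-SVP in the gas phase of 15.1 kcal/mol above the complex of the two partners, with 2.11 Å for C5-C1 (bond order 0.48), 2.00 Å for N4-C9 (0.56).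

As computed, the path goes on beyond the point at 50% of that stretch: the energy there is still 58.4 kcal/mol above the minimum at the product end of the path. Over the whole step the calculation finds a -43.3 kcal/mol reaction energy between the minima at the two ends of the path, in electronic energy at B3LYP-D3(BJ)/def2-SVP in the gas phase.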